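In `C1CC[CH:3]=[N+:9]([O-:2])C1.C/[CH:1]=[CH:7]\C=O>>C[C@H:1]1[C@H:3]2CCCC[N:9]2[O:2][C@H:7]1C=O`, C1 carries a methyl group and C7 a formyl group, and these two carbons share the double bond C1-C7. The other molecule is a six-membered ring in which C3 carries one hydrogen and a ring methylene group and is doubly bonded to N9. N9 bears a positive formal charge and is bonded to O2, which bears a negative formal charge.

As drawn, from left to right, this step is a 1,3-dipolar cycloaddition of a nitrone to an alkene.

Which bonds have to change to reach the right-hand side? Two bonds form, C3-C1 and O2-C7. C3-N9 drops to a single bond, and C1-C7 drops to a single bond. The product has a five-membered ring of C1, C3, N9, O2 and C7, and this ring shares the bond C3-N9 with the six-membered ring.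

At what level was the saddle point found? Its structure and the minima on both sides were optimised at B3LYP-D3(BJ)/def2-SVP, and its shape is endo, with the carbonyl of the formyl group s-cis to the reacting double bond C1-C7. Every other level here is a single point on those structures.

How high is the barrier at the level of the geometry? The setting, unless another is named: electronic energy, B3LYP-D3(BJ)/def2-SVP, the gas phase, with a barrier measured from the separated molecules. For this step the calculation finds a barrier of 6.2 kcal/mol at B3LYP-D3(BJ)/def2-SVP in the gas phase, in electronic energy, above the separated molecules.

What does the other basis set give with the dispersion term kept? The step here shows a barrier of 6.3 kcal/mol at B3LYP-D3(BJ)/6-31G(d)//B3LYP-D3(BJ)/def2-SVP in the gas phase, in electronic energy, above the separated molecules. And with the dispersion term left out, on the basis set of the geometry? The answer is a barrier of 15.5 kcal/mol at B3LYP/def2-SVP//B3LYP-D3(BJ)/def2-SVP in the gas phase, in electronic energy, above the separated molecules. The last level leaves out the dispersion term and uses the other basis set, and it brings a barrier of 15.6 kcal/mol at B3LYP/6-31G(d)//B3LYP-D3(BJ)/def2-SVP in the gas phase, in electronic energy, above the separated molecules.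

What separates the two sides of the step? The geometry's own level brings a reaction energy of -27.7 kcal/mol at B3LYP-D3(BJ)/def2-SVP in the gas phase, in electronic energy, between the separate, relaxed molecules of the two sides. The other basis set with the dispersion term has a reaction energy of -28.5 kcal/mol at B3LYP-D3(BJ)/6-31G(d)//B3LYP-D3(BJ)/def2-SVP in the gas phase, in electronic energy, between the separate, relaxed molecules of the two sides. Leaving out the dispersion term yields a reaction energy of -19.8 kcal/mol at B3LYP/def2-SVP//B3LYP-D3(BJ)/def2-SVP in the gas phase, in electronic energy, between the separate, relaxed molecules of the two sides. The last level yields a reaction energy of -20.6 kcal/mol at B3LYP/6-31G(d)//B3LYP-D3(BJ)/def2-SVP in the gas phase, in electronic energy, between the separate, relaxed molecules of the two sides.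

How large is each shift against the geometry's own level? The other basis set with the dispersion term comes up for comparison. In electronic energy in the gas phase, the change from B3LYP-D3(BJ)/def2-SVP to B3LYP-D3(BJ)/6-31G(d)//B3LYP-D3(BJ)/def2-SVP moves the barrier, counted from the separated molecules, by 0.1 kcal/mol: the two values count as about the same. The level that leaves out the dispersion term and uses the other basis set comes next. In electronic energy in the gas phase, the change from B3LYP-D3(BJ)/def2-SVP to B3LYP/6-31G(d)//B3LYP-D3(BJ)/def2-SVP raises the barrier, counted from the separated molecules, by 9.4 kcal/mol.

What does the dispersion term do on its own? At B3LYP-D3(BJ)/def2-SVP, in electronic energy, the D3(BJ) dispersion term lowers the barrier, counted from the separated molecules, by 9.3 kcal/mol.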